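In the reactant `C[n:4]1[n:3][c:6](C2OCCO2)[o:8][c:1]1=O`, a methyl group sits on N4, C1 carries an exocyclic oxygen as a carbonyl group, and C6 bears a dioxolane ring, attached through the carbon that lies between that ring's two oxygens. The step as drawn is `C[n:4]1[n:3][c:6](C2OCCO2)[o:8][c:1]1=O>>C[N-:4][N+:3]#[C:6]C1OCCO1.O=[C:1]=[O:8]`. As drawn, from left to right, this step is a loss of carbon dioxide from a 1,3,4-oxadiazol-2(3H)-one to a nitrile imine. The reactant's central five-membered ring is made up of C1, N4, N3, C6 and O8, in that sequence around the ring. Two of its bonds are gone on the product side: C6-O8 and N4-C1. No pair of atoms is newly bonded on that side. The nitrile imine `C[N-:4][N+:3]#[C:6]C1OCCO1` is an open chain in which N4 has a formal negative charge, N3 has a formal positive charge, and C6-N3 is drawn as a triple bond. In this product, N4 has two neighbours, N3 and the methyl carbon, and C6 has two, N3 and the dioxolane carbon. The other product, carbon dioxide `O=[C:1]=[O:8]`, consists of C1, O8 and the exocyclic oxygen, with C1-O8 drawn as a double bond. Each reaction energy is taken between the separate, relaxed molecules of the two sides; the geometries come from B3LYP-D3(BJ)/def2-SVP and stay the same at both levels; electronic energies in the gas phase are used throughout. The reaction energy of this step is 44.2 kcal/mol at B3LYP/def2-SVP, 48.6 kcal/mol at B3LYP-D3(BJ)/def2-SVP: the reaction energy shifts by +4.4 kcal/mol. In this class, with 111 steps counted, the shift has its median at +4.6 kcal/mol; +3.9 kcal/mol to +5.1 kcal/mol holds eight of ten; this step is among those counted and lies inside that span. Given a further step of the class, add 4.6 kcal/mol to the value at B3LYP/def2-SVP, and the result estimates that step's reaction energy at B3LYP-D3(BJ)/def2-SVP, allowing 0.7 kcal/mol, as far as that span reaches from the median; what the margin covers is the shift's spread among the counted steps, not the error of either level. This step by the rule: 44.2 kcal/mol plus 4.6 kcal/mol comes to 48.8 kcal/mol, where B3LYP-D3(BJ)/def2-SVP gives 48.6 kcal/mol, 0.2 kcal/mol away, inside the margin.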